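What happens in the step `C1CC1[C:6]([CH:4]=[CH2:1])=[O:7].C1C[CH:8]=[CH:5]1>>C1CC1[C:6]1=[CH:4][CH2:1][C@H:5]2CC[C@H:8]2[O:7]1`, and what barrier does it carry? The ketone `[CH2:1]=[CH:4][C:6](=[O:7])C1CC1` has a carbonyl carbon, C6, that bears O7, a cyclopropyl group and a vinyl group; the vinyl group consists of C4, joined to C6, and the methylene end C1. The second molecule, `[CH:8]1=[CH:5]CC1`, is cyclobutene: each alkene carbon, C5 and C8, bears one hydrogen and one ring methylene group, and these two methylene groups are bonded to each other. The step drawn here, read from left to right, is a hetero-Diels-Alder reaction of a heterodiene with an alkene. The heterodiene is the chain O7, C6, C4, C1 of the ketone, and the alkene is C5-C8 of cyclobutene. Two bonds form: C1-C5 joins the methylene end to one alkene carbon, and O7-C8 joins the carbonyl oxygen to the other. C1-C4, C6-O7 and C5-C8 each drop to a single bond, and C4-C6 rises to a double bond. At the saddle point the reacting atoms form a ring of six atoms, and the transition state is endo. The product holds a new six-membered ring with one oxygen, fused to the four-membered ring, in which C8 bears O7, C5 bears C1, and C6 is an enol ether carbon with the cyclopropyl group. Measured from the separated molecules, the two barriers share one level, B3LYP-D3(BJ)/def2-SVP, which also gave geometries and harmonic frequencies; each gas counts as ideal, 1 atm, 298.15 K; in this class two molecules meet at the saddle point. Three terms lead from the electronic barrier to the free energy of activation: zero-point energy, thermal enthalpy, and minus the temperature times the entropy, each as a change. In free energy the barrier of this step reads 28.3 kcal/mol, in electronic energy 13.7 kcal/mol: they differ by the correction, +14.6 kcal/mol. Taken alone the entropy term amounts to +13.9 kcal/mol; joining two freely moving molecules into one unit at the saddle point trades translation and rotation for vibration. Among 153 steps of this class the correction runs from +13.8 kcal/mol to +15.5 kcal/mol in four cases of five, with +14.6 kcal/mol as its median; the step told here lies inside that range. The rule to carry over: electronic barrier plus 14.6 kcal/mol gives the barrier in free energy, within 0.9 kcal/mol for at least four in five counted steps. 13.7 kcal/mol plus 14.6 kcal/mol makes 28.3 kcal/mol; computed: 28.3 kcal/mol; the gap, 0.0 kcal/mol, lies inside the margin.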